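`CC(=O)N(C)[C:9]1=[CH:7][C@@H:8]2[CH2:5][CH2:2][C@H:6]1[C:1](C#N)=[C:4]2C#N`

In every member of this series a varied group sits on C9, a ring carbon with a double bond to C7 and a single bond to the bridgehead C6, and two cyano groups sit on C1 and C4, the carbons of a second double bond. The third bridge carries hydrogens alone: it is the pair of methylene carbons C2 and C5. With the acetyl(methyl)amino member as the example, the whole step is drawn as `CC(=O)N(C)[C:9]1=[CH:7][C@@H:8]2[CH2:5][CH2:2][C@H:6]1[C:1](C#N)=[C:4]2C#N>>CC(=O)N(C)[c:9]1[cH:7][cH:8][c:4](C#N)[c:1](C#N)[cH:6]1.[CH2:5]=[CH2:2]`. The skeleton has two bridgehead carbons, C6 and C8, joined by three two-carbon bridges: C9 and C7, C1 and C4, C2 and C5. Each bridgehead holds one hydrogen, and so does C7.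

Two bonds break in the step, C8-C5 and C6-C2, and no bond forms between atoms that are unbonded in the reactant. C2-C5 rises to a double bond, and the methylene pair leaves as ethene, `C=C`. What stays behind is a six-membered carbon ring, `CC(=O)N(C)[c:9]1[cH:7][cH:8][c:4](C#N)[c:1](C#N)[cH:6]1` in the acetyl(methyl)amino member. C8-C7, C8-C4, C9-C6 and C6-C1 are drawn as single bonds in the reactant, C7-C9 and C1-C4 as double bonds, and in the product all six belong to one ring drawn with uniform bonds.

Where does the varied group stand relative to the bonds that break? C9 is bonded directly to C6, which carries C6-C2. C8, which carries C8-C5, is reached from C9 through C7. C9 stands opposite C4 in the ring, three bonds away in either direction. The two breaking bonds therefore occupy different places with respect to the varied group, while each bridgehead has one cyano-bearing carbon as a neighbour.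

The five groups divide by the atom bonded to C9. Nitrogen takes that place in the acetyl(methyl)amino member, `CC(=O)N(C)[C:9]1=[CH:7][C@@H:8]2[CH2:5][CH2:2][C@H:6]1[C:1](C#N)=[C:4]2C#N`, and this nitrogen also bears a methyl group and an acetyl group. Oxygen takes it in the isopropoxy member, `CC(C)O[C:9]1=[CH:7][C@H:8]2[CH2:5][CH2:2][C@@H:6]1[C:1](C#N)=[C:4]2C#N`. Carbon takes it in the remaining three: the isopropyl member, `CC(C)[C:9]1=[CH:7][C@@H:8]2[CH2:5][CH2:2][C@H:6]1[C:1](C#N)=[C:4]2C#N`, the methoxymethyl member, `COC[C:9]1=[CH:7][C@H:8]2[CH2:5][CH2:2][C@@H:6]1[C:1](C#N)=[C:4]2C#N`, and the propyl member, `CCC[C:9]1=[CH:7][C@H:8]2[CH2:5][CH2:2][C@@H:6]1[C:1](C#N)=[C:4]2C#N`. Within this carbon group a second division can be read off. The isopropyl member has on C9 a carbon bearing two methyl groups and one hydrogen, while the methoxymethyl and propyl members both have a methylene there. Two pairs deserve a direct look. The chains of the propyl and methoxymethyl members both run three atoms out from C9, and the middle atom is a methylene in the propyl member and an oxygen in the methoxymethyl member. The isopropoxy and isopropyl members carry one and the same branched three-carbon unit, bonded to C9 through oxygen in the one and directly in the other.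

Several matters stay open. How high is the barrier in each member, and how wide is the spread? Does the reaction energy change from member to member along with the barrier? Do the two breaking bonds keep equal distances at the transition state when the group beside C6 is varied?

Heights come next. Barriers are counted from the reactant at its lowest located minimum; unless something else is named they are given in electronic energy, in the gas phase, at ωB97M-V/def2-TZVP//B3LYP-D3(BJ)/def2-SVP. Across the five groups on C9, in rising order of the barrier in electronic energy above the reactant at its lowest located minimum at ωB97M-V/def2-TZVP//B3LYP-D3(BJ)/def2-SVP in the gas phase: the methoxymethyl member, 37.2 kcal/mol, and the propyl member, 37.2 kcal/mol, and the isopropyl member, 37.4 kcal/mol, and the isopropoxy member, 37.7 kcal/mol, and the acetyl(methyl)amino member, 37.9 kcal/mol, about the same. The series spans a range of 0.7 kcal/mol between the lowest and the highest value of the barrier in electronic energy above the reactant at its lowest located minimum at ωB97M-V/def2-TZVP//B3LYP-D3(BJ)/def2-SVP in the gas phase in the series.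

Now the reaction energy, which sets the separated ring and ethene against the bicyclic reactant. For the five groups, in rising order of the reaction energy in electronic energy between the separate, relaxed molecules of the two sides at ωB97M-V/def2-TZVP//B3LYP-D3(BJ)/def2-SVP in the gas phase: the isopropoxy member, 6.7 kcal/mol, and the propyl member, 6.9 kcal/mol, and the isopropyl member, 7.1 kcal/mol, and the methoxymethyl member, 7.6 kcal/mol, about the same; the acetyl(methyl)amino member, 9.0 kcal/mol.

The geometry of the transition state is the next thing to ask about, and the atoms to watch are the bridgeheads C8 and C6 with their partners C5 and C2. With nitrogen on C9, C8-C5 at the transition state of the acetyl(methyl)amino member, 2.11 Å, and C6-C2, 2.11 Å, are about the same. With oxygen on C9, C6-C2 at the transition state of the isopropoxy member, 2.08 Å, is shorter than C8-C5, 2.15 Å. Among the groups bonded through carbon, C8-C5 at the transition state of the isopropyl member, 2.12 Å, and C6-C2, 2.11 Å, are about the same, and C8-C5 at the transition state of the methoxymethyl member, 2.13 Å, and C6-C2, 2.11 Å, are about the same. C8-C5 at the transition state of the propyl member, 2.13 Å, and C6-C2, 2.11 Å, are about the same.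

Distance is one gauge of a breaking bond, and bond order is another. Bond orders are Wiberg bond orders in the IAO basis, at B3LYP-D3(BJ)/def2-SVP. Does the pair of distances in the isopropoxy member carry over to the bond orders? C8-C5 and C6-C2 are about equally far along at the transition state of the isopropoxy member. The group bonded through nitrogen gives the companion case: at the transition state of the acetyl(methyl)amino member, C8-C5 and C6-C2 are about equally far along.

How far have the two bonds come in each member? On average the two breaking bonds stand at 52% of their change in bond order at the transition state of the acetyl(methyl)amino member, and on average the two breaking bonds stand at 52% of their change in bond order at the transition state of the isopropoxy member. On average the two breaking bonds stand at 52% of their change in bond order at the transition state of the isopropyl member, on average the two breaking bonds stand at 53% of their change in bond order at the transition state of the methoxymethyl member, and on average the two breaking bonds stand at 52% of their change in bond order at the transition state of the propyl member.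

One number remains for the evenness of the change in C8-C5 and C6-C2, the synchronicity. With nitrogen on C9 the transition state has a synchronicity of 1.00 at the transition state of the acetyl(methyl)amino member, and with oxygen there it has a synchronicity of 0.96 at the transition state of the isopropoxy member. The three groups bonded through carbon come with a synchronicity of 0.99 at the transition state of the isopropyl member, a synchronicity of 0.99 at the transition state of the methoxymethyl member and a synchronicity of 0.99 at the transition state of the propyl member.

Where on the path between reactant and products does the transition state stand? The transition state is central in all five members.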